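In `COc1ccc([C:5](=[O:6])[SiH:8](C)C)cc1>>COc1ccc([C:5][O:6][SiH:8](C)C)cc1`, the bond Si8-O6 has to form and the bond Si8-C5 has to break. The step drawn here, read from left to right, is a 1,2-shift of silicon from carbon to oxygen in an acylsilane. On the left stands a neutral acylsilane. C5 is a carbonyl carbon, doubly bonded to O6 and singly bonded to Si8 and to one carbon of a benzene ring. The ring carries a methoxy group on the carbon para to C5. Si8 bears two methyl groups and one hydrogen, and C5 is its fourth neighbour. O6 is a terminal oxygen with C5 as its sole partner. On the right stands a neutral molecule in which O6 is a bridging oxygen with two single bonds, one to C5 and one to Si8. The C5-O6 bond drops to a single bond. C5 is now a divalent carbene carbon: it has two neighbours, the ring carbon and O6, and carries no hydrogen. The silicon of the product is an oxygen-bound dimethylsilyl group, with O6 as the fourth neighbour of Si8. By reaction energy is meant the difference between the reactant and the product, each at its lowest located minimum; both levels are run on one set of geometries, from B3LYP-D3(BJ)/def2-SVP; all energies are electronic energies in the gas phase. The reaction energy of this step is 30.0 kcal/mol at B3LYP-D3(BJ)/def2-SVP, 26.1 kcal/mol at B3LYP-D3(BJ)/def2-TZVP: the reaction energy shifts by -3.9 kcal/mol. Within the class, over 105 counted steps, the median shift is -3.7 kcal/mol, with eight of ten between -4.2 kcal/mol and -3.3 kcal/mol; this step is among those counted and lies inside that span. As to a further step of the class, the reaction energy at B3LYP-D3(BJ)/def2-TZVP is estimated as the one at B3LYP-D3(BJ)/def2-SVP less 3.7 kcal/mol; the margin is 0.5 kcal/mol (how far the span above reaches from its median); what the margin covers is the shift's spread among the counted steps, not the error of either level. On this step: 30.0 kcal/mol less 3.7 kcal/mol gives 26.3 kcal/mol; the calculation at B3LYP-D3(BJ)/def2-TZVP has 26.1 kcal/mol, a gap of 0.2 kcal/mol, inside the margin.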